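Question: in this step, which bonds are new on the product side, which are gone, and between which named atoms? In `C1C[C:8](=[O+:6][O-:9])C1.CC(=O)OCCC[SH:1]>>CC(=O)OCCC[S:1][C:8]1([O:6][OH:9])CCC1`, C8 is a member of a four-membered carbocycle, and S1 stands at one end of a three-carbon chain whose other end carries an acetate ester. As drawn, from left to right, this step is an addition of the S-H bond of a single thiol molecule across a carbonyl oxide, computed in the gas phase.

The left side holds two molecules. One is the carbonyl oxide of cyclobutanone, in which C8 is joined by a double bond to O6; O6 bears a formal positive charge and is bonded to O9, which bears a formal negative charge. The other is the thiol, in which S1 bears H1. The right side holds one molecule with no formal charges, and C8 in it carries a sulfur and a hydroperoxide group. The S1-H1 bond breaks. The new C8-S1 bond places the thiol sulfur on the former carbonyl carbon. The new O9-H1 bond places the hydrogen from sulfur on the terminal oxygen, O9, which makes the two ends of the chain of C8, O6 and O9 the atoms that receive the thiol's two parts. C8-O6 drops to a single bond, and O6 and O9 lose their formal charges.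

For both reaction energies the reactant side's energy is taken off the product side's: a difference between the separate, relaxed molecules of the two sides; the class is one in which two molecules become one; the geometries, the harmonic frequencies and the energies all come from one level, B3LYP-D3(BJ)/def2-SVP in the gas phase; free energies are for ideal gases at 298.15 K, each species at 1 atm; the entropy term of a correction is minus that temperature times the change of entropy, so a loss of entropy gives it a plus sign. In electronic energy the reaction energy is -54.8 kcal/mol, in free energy -35.4 kcal/mol: this step's correction comes to +19.4 kcal/mol. +15.0 kcal/mol is the entropy term by itself: two freely moving molecules have become one, which trades translation and rotation for vibration; beside the entropy term stands +4.4 kcal/mol of zero-point energy and thermal enthalpy. Taking every class together, over 30,148 computed steps in which two molecules become one, none larger than 28 non-hydrogen atoms, the corrections have +18.1 kcal/mol as their median, and four in five of them lie from +16.0 kcal/mol to +19.8 kcal/mol; without a class to go by, the rule by the count of molecules gives the estimate: the electronic reaction energy plus 18.1 kcal/mol, with a margin of 2.1 kcal/mol. That margin comes from the classes counted, most of them cycloadditions, and does not hold for every class: many steps that join two molecules add only about 15 kcal/mol. Taken by itself, this class has 92 counted steps with a median correction of +17.8 kcal/mol, and +17.0 kcal/mol to +19.1 kcal/mol holds four in five; this step's own correction lies over that range. To estimate the reaction energy in free energy of a further step of this class, add 17.8 kcal/mol to its electronic reaction energy and allow a margin of 1.3 kcal/mol, and at least four in five of the counted corrections lie that near the median; a margin here is on the correction alone, not on the reaction energy's own accuracy. For this step the count of molecules alone leads to -36.7 kcal/mol, the calculation to -35.4 kcal/mol: a gap of 1.3 kcal/mol, inside the count's margin of 2.1 kcal/mol. By the class's rule the estimate is -54.8 kcal/mol plus 17.8 kcal/mol, or -37.0 kcal/mol: a gap of 1.6 kcal/mol to the computed -35.4 kcal/mol, outside that rule's margin of 1.3 kcal/mol; on this step the rule by the count of molecules is the closer of the two.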